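How high is the barrier in this step, and what does its transition state look like?

Let us begin with what the forecaster could see, and what it could not. It had the drawn structures, the bonds that change, the level of theory and the medium; it had no number from the calculation. The step it had in front of it is this one: `CC(C)(C)/[CH:7]=[CH:3]\[CH2:9][O:6][C:4](C(F)(F)F)=[NH:1]>>CC(C)(C)[C@@H:7]([CH:3]=[CH2:9])[NH:1][C:4](C(F)(F)F)=[O:6]`. The step drawn here, read from left to right, is a [3,3]-sigmatropic rearrangement of an allylic imidate to an amide (the Overman type).

Read the reactant along its chain, slowly. N1 is double-bonded to C4. C4 carries the trifluoromethyl group and is joined to O6. O6 is joined to the methylene carbon C9, C9 is joined to C3, and C3 is double-bonded to C7, which carries the tert-butyl group. Going to the product, N1-C7 forms and O6-C9 breaks. Meanwhile C4-O6 rises to a double bond and N1-C4 drops to a single bond. C9-C3 rises to a double bond and C3-C7 drops to a single bond.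

Now follow the forecaster's thinking. From the structures one would expect the amide to be much more stable than the imidate, and the forecaster reasoned that a strongly exothermic step should have a transition state that is not late. The forecaster argued that the developing carbonyl should help O6-C9 break. The tert-butyl group on C7 was thought to keep the nitrogen farther away and to push the barrier up somewhat. The forecaster reasoned that the trifluoromethyl group would make the nitrogen less nucleophilic, and that this would push the barrier up a little more. The forecaster concluded that bond-breaking and bond-making should be about equally advanced, and that the transition state should be called central. It guessed one figure for the barrier and one for each of the two distances.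

Now we can turn to the calculation. It locates a transition state with a single imaginary frequency of 384i cm-1. The reacting atoms there form a ring of six atoms, lying roughly as in the chair form of cyclohexane.

Take the distances one bond at a time. The breaking bond enters with O6-C9 at 1.45 Å at the reactant end of the path, and next comes O6-C9 at 2.01 Å at the transition state. The forecast of 2.05 Å for O6-C9 was 0.04 Å too long, which counts as a hit. Its partner is the forming bond, with N1-C7 at 2.27 Å. The forecast of 2.35 Å for N1-C7 was 0.08 Å too long, which counts as a hit. The finished bond comes to N1-C7 at 1.45 Å at the product end of the path.

How far have the bonds come, then? Here bond orders are Wiberg bond orders in the IAO basis and charges are IAO charges, at B3LYP-D3(BJ)/def2-SVP. The computed structure has an N1-C7 bond order of 0.27 at the transition state and an O6-C9 bond order of 0.34. Around C4 sit an N1-C4 bond order of 1.57 and a C4-O6 bond order of 1.39. Around C3 sit a C9-C3 bond order of 1.46 and a C3-C7 bond order of 1.45. Measured against the two ends of the path, N1-C7 stands at 28% of its change in bond order, and O6-C9 stands at 61% of its change in bond order. Bond-breaking is thus ahead of bond-making, rather than about equally advanced as the forecaster had guessed. On average the two forming and breaking bonds stand at 44% of their change in bond order, and the calculation assigns a synchronicity of 0.62 at the transition state. The blind forecast that the transition state would be central holds: the transition state is central.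

Let us look closer at that transition state. At the transition state, N1-C7 is less advanced than O6-C9, and along the path O6-C9 changes before N1-C7. N1-C7 makes up 45% of the stretching of the two forming and breaking bonds in the imaginary mode, and O6-C9 makes up 55% of the stretching of the two forming and breaking bonds in the imaginary mode. The path has a single stage.

The charges on the atoms of the breaking bond's oxygen and the forming bond's carbon deserve a glance too. The oxygen begins as O6 with a charge of -0.33 e at the reactant end of the path, and next comes O6 with a charge of -0.45 e at the transition state. The carbon begins as C7 with a charge of -0.11 e at the reactant end of the path, and next comes C7 with a charge of 0.01 e at the transition state.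

That leaves your question about height, and here unless something else is named, an energy here is an enthalpy at ωB97M-V/def2-TZVP on geometries from B3LYP-D3(BJ)/def2-SVP in the gas phase and a barrier is counted from the minimum at the reactant end of the path. The whole step comes out with a reaction energy of -20.6 kcal/mol at ωB97M-V/def2-TZVP//B3LYP-D3(BJ)/def2-SVP in the gas phase, in enthalpy, between the minima at the two ends of the path. Between its two ends stands a 36.4 kcal/mol barrier at ωB97M-V/def2-TZVP//B3LYP-D3(BJ)/def2-SVP in the gas phase, in enthalpy, above the minimum at the reactant end of the path. The blind forecast of 29.0 kcal/mol for the barrier in enthalpy above the minimum at the reactant end of the path at ωB97M-V/def2-TZVP//B3LYP-D3(BJ)/def2-SVP in the gas phase was 7.4 kcal/mol too low.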